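`C=C(O)[O:7][CH2:4]N.C[CH3:6]`

Take the ring of four reacting atoms at the saddle point of this step, C4, O7, H6 and C6, and find those atoms in the reaction as drawn: `C=C(O)[O:7][CH2:4]N.C[CH3:6]>>C=C(O)[OH:7].C[CH2:6][CH2:4]N`. What do you see on the left? C4 is a methylene carbon between O7 and a nitrogen, and C6 is one carbon of the two-carbon partner, carrying H6. What has to change? C4-O7 breaks and C6-H6 breaks; C4-C6 forms and O7-H6 forms, all in the same step. H6 ends up on O7 in `C=C(O)O`, and C4 ends up on C6 in `CCCN`.

The saddle point and the minima on both sides were optimised at B3LYP-D3(BJ)/def2-SVP. The other two levels you meet today, B3LYP/def2-SVP and M06-2X/def2-TZVP, are single points on those structures. Two questions stay open. How far does the barrier differ from level to level? And on which side of zero does the reaction energy come out at each level?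

Energies are given in electronic energy at B3LYP-D3(BJ)/def2-SVP in the gas phase, unless something else is named, and a barrier is counted from the separated molecules.

Start with the shifts, and with the level whose name stands closest to the geometry's own. Set against B3LYP-D3(BJ)/def2-SVP, B3LYP/def2-SVP//B3LYP-D3(BJ)/def2-SVP raises the barrier, counted from the separated molecules, by 4.9 kcal/mol, both in electronic energy in the gas phase. Now change functional and basis set at once. Set against B3LYP-D3(BJ)/def2-SVP, M06-2X/def2-TZVP//B3LYP-D3(BJ)/def2-SVP raises the barrier, counted from the separated molecules, by 7.4 kcal/mol, both in electronic energy in the gas phase.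

And the barriers themselves, in that order of levels, with the geometry's own level at the head? The barrier in electronic energy above the separated molecules in the gas phase, always with the saddle point and the minima on both sides as optimised at B3LYP-D3(BJ)/def2-SVP, comes to 60.2 kcal/mol at B3LYP-D3(BJ)/def2-SVP, 65.1 kcal/mol at B3LYP/def2-SVP and 67.6 kcal/mol at M06-2X/def2-TZVP.

Now turn to the two sides of the reaction. How do the relaxed products stand against the relaxed reactants? The calculation arrives at a 1.2 kcal/mol reaction energy in electronic energy between the separate, relaxed molecules of the two sides at B3LYP-D3(BJ)/def2-SVP in the gas phase. Next comes a 1.7 kcal/mol reaction energy in electronic energy between the separate, relaxed molecules of the two sides at B3LYP/def2-SVP//B3LYP-D3(BJ)/def2-SVP in the gas phase. The remaining level brings a -0.1 kcal/mol reaction energy in electronic energy between the separate, relaxed molecules of the two sides at M06-2X/def2-TZVP//B3LYP-D3(BJ)/def2-SVP in the gas phase.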